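A: How close must the two reacting carbons come in this step, and what does that closure cost?

B: Show me the structures.

A: `C1(=O)C=C2C=C(O[C@H](O)[C@@]2(C(=O)[C@]1(C)OC(=O)c1c(OC[CH:5]=[CH2:6])[c:3]c(c(c1C)O)O)O)/C=C/C>>O1C(/C=C/C)=CC2=CC(=O)[C@](C([C@]2([C@H]1O)O)=O)(OC(=O)c1c(c(O)c(O)[c:3]2c1OC[C@H:5]2[CH2:6])C)C`

B: Which bonds change as drawn?

A: One bond forms, C5-C3. C6-C5 becomes a single bond.

B: What sits around those atoms?

A: C3 is a ring carbon of the arene with neither hydrogen nor substituent. On one side stands a carbon bearing a hydroxyl group, on the other the carbon bearing the ether oxygen of the allyl group. C5 is the inner alkene carbon of that allyl group, joined through a methylene to the oxygen. C6 is the terminal alkene carbon, and in the product it carries the unpaired electron.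

A: What happens here is a closure of a five-membered ring by an aryl radical onto an allyl group.

B: How far apart are C5 and C3 at the saddle point, and what does C6-C5 look like there?

A: The optimised structure has C5-C3 of length 2.37 Å at the saddle, with C6-C5 of length 1.34 Å at the transition state.

B: Compared with what for the alkene bond?

A: The computation gives a C6-C5 distance of 1.32 Å in the path's first minimum.

B: And the new ring?

A: It carries a C5-C3 separation of 1.52 Å in the path's last minimum, beside C6-C5 of length 1.48 Å at the product end.

B: How high is the barrier, then?

A: For the energies, gas-phase free energy (298 K, 1 atm, low modes after Grimme) is meant, measured from the reactant-side minimum. A neural network potential named OrbMol v2 supplied both energies and geometries. The closure has a barrier of 2.3 kcal/mol. The path began from one initial conformer.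

B: Where does the step finish?

A: The calculation assigns it a -35.7 kcal/mol reaction energy, from the first minimum to the last. The potential approximates ωB97M-V in def2-TZVPD.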